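Question: which bonds change in the step drawn here, what sits at the reacting atoms, and how high is the barrier?

On the left of `C/[C:9](=[N:6]\c1ccco1)[O:1][c:7]1ccccc1>>C[C:9]([N:6](c1ccco1)[c:7]1ccccc1)=[O:1]`, a methyl group sits on C9, a phenyl group sits on O1 through its ring carbon C7, and a furan ring sits on N6. As drawn, from left to right, this step is a Chapman rearrangement.

The reactant is an imidate. C9 carries three neighbours: the methyl carbon, O1 by a single bond and N6 by a double bond. N6 is bound to C9 and to one carbon of the furan ring, the ring carbon next to the ring oxygen. O1 is bound to C9 and C7, and it is the sole link between the phenyl ring and the rest of the molecule. The furan ring is five-membered with one oxygen in it, and the phenyl ring is six-membered. The two ring carbons beside C7 each carry a hydrogen.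

Four bonds change, all among the four atoms C7, O1, C9 and N6. The C7-O1 bond breaks, and C7-N6 forms as a new bond, so the phenyl group passes from oxygen to nitrogen. In the same step, O1-C9 rises to a double bond and C9-N6 drops to a single bond. The product `C[C:9]([N:6](c1ccco1)[c:7]1ccccc1)=[O:1]` is a tertiary amide: N6 now bears three carbons, namely C9, C7 and the furan carbon, and O1 is a carbonyl oxygen bound to C9 alone.

Both barriers are electronic energies in the gas phase, counted from the reactant at its lowest located minimum, on geometries from B3LYP-D3(BJ)/def2-SVP. Between B3LYP/def2-SVP and B3LYP-D3(BJ)/def2-SVP this step's barrier moves by -0.6 kcal/mol: from 45.1 kcal/mol to 44.5 kcal/mol. Among the 102 steps of its class computed alike the median move is -0.3 kcal/mol; between -1.2 kcal/mol and +0.2 kcal/mol lie eight of ten: this step lies inside that span. A small median move, -0.3 kcal/mol: on a next step of this class computed alike allow for 0.9 kcal/mol around the barrier at B3LYP/def2-SVP with the median added: so near the sum came to the barrier at B3LYP-D3(BJ)/def2-SVP in eight of ten or more of these steps. For this step too the sum came within the allowance: 44.8 kcal/mol, 0.3 kcal/mol from its barrier at B3LYP-D3(BJ)/def2-SVP.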